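`C[C@@H:1]1[CH:7]=[C:2](C(=O)C(F)(F)F)[CH2:5][N:3]=[N:8]1>>C/[CH:1]=[CH:7]\[C:2](C(=O)C(F)(F)F)=[CH2:5].[N:3]#[N:8]`

`C[C@@H:1]1[CH:7]=[C:2](Br)[CH2:5][N:3]=[N:8]1>>C/[CH:1]=[CH:7]\[C:2](Br)=[CH2:5].[N:3]#[N:8]`

One class holds both reactions shown: taken from left to right as drawn, either one is a retro-Diels-Alder loss of dinitrogen from a 3,6-dihydropyridazine to a diene.

The two drawings differ at one place: the trifluoroacetyl member has a trifluoroacetyl group on C2, attached through its carbonyl carbon, and the bromo member has a bromine atom there. On the left-hand side of each reaction stands one molecule, a six-membered ring with two neighbouring nitrogens. On the right-hand side stand two molecules, an open-chain diene and dinitrogen. In both reactions, C1-N8 breaks and C5-N3 breaks. N3-N8 rises to a triple bond, and these two atoms make up the dinitrogen. C1-C7 rises to a double bond, and C2-C5 rises to a double bond. C7-C2 drops to a single bond. The changed group sits on C2 on both sides, an atom with two bonds that change. The two broken bonds do not touch C2: C5, one end of C5-N3, is its neighbour, and C1, one end of C1-N8, lies two bonds off, through C7. In the diene, C2 is the inner carbon that joins C7 to the methylene end, C5.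

The four reaction energies are electronic energies, computed at B3LYP-D3(BJ)/def2-SVP; a difference of 1.0 kcal/mol or less is too close to call; above that, the lower reaction energy is the more negative or less positive one; reactants and products keep their gas-phase structures, and the solvent model is applied to these in a single-point calculation; a reaction energy is, for both members, the difference between the separate, relaxed molecules of the two sides, left-hand side subtracted from right-hand side.

In the gas phase the trifluoroacetyl member shows a reaction energy of -26.9 kcal/mol, the bromo member one of -29.9 kcal/mol: the bromo member is lower in reaction energy by 3.0 kcal/mol.

The trifluoroacetyl member has a reaction energy of -25.0 kcal/mol in a conductor-like polarizable continuum model of toluene, the bromo member one of -28.1 kcal/mol; the bromo member's reaction energy is the lower of the two, by 3.1 kcal/mol.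

Run the bromo member's reaction forwards and the trifluoroacetyl member's backwards, on paper: the energy of that exchange is the bromo member's reaction energy less the trifluoroacetyl member's.

Between the gas phase and the conductor-like model of toluene the shifts in reaction energy are +1.9 kcal/mol for the trifluoroacetyl member, +1.8 kcal/mol for the bromo member; the difference reads -3.0 kcal/mol in the gas phase and -3.1 kcal/mol in the conductor-like model of toluene and so changes by 0.1 kcal/mol.

For 315 pairs from 253 reactions of the class, by size, reaction energies shift by 1.7 kcal/mol in the median and differences change by 0.2 kcal/mol; eight in ten differences change by no more than 0.4 kcal/mol; for the 240 pairs that can be ranked in the gas phase, the ranking in the conductor-like model of toluene is the same in 233, reversed in none and too close to call in 7; that count includes this pair.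

If the pair is a new one of this class, the difference in the gas phase is kept as the estimate in the conductor-like model of toluene, with 0.4 kcal/mol either way covering eight cases out of ten; in 233 of the 240 ranked pairs the lower member stays the same; the 0.2 kcal/mol of a difference compares with 1.7 kcal/mol for a reaction energy on its own: at least double; the 0.4 kcal/mol reflects how the differences scatter, not how accurate the continuum model is.

This pair's own difference changes by 0.1 kcal/mol between the two settings, within the rule's 0.4 kcal/mol; the ranking is the same both times: the bromo member lies lower in the gas phase and in the conductor-like model of toluene.

How often such an estimate holds was counted on some computed cases of the class; for further cases it may hold less often.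

B3LYP-D3(BJ)/def2-SVP puts the gas-phase reaction energies too high: on the same geometries ωB97M-V/def2-TZVP gives -33.1 kcal/mol for the trifluoroacetyl member and -35.5 kcal/mol for the bromo member.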